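`C[C:8](N)([OH:6])[CH:5](C)[C:4](C)(C)C`

C8-C4 and C5-O6 have to form, and C4-C5 and C8-O6 have to break, in the reaction `C[C:8](N)([OH:6])[CH:5](C)[C:4](C)(C)C>>C[C:8](N)([CH:5](C)[OH:6])[C:4](C)(C)C`. In this step a carbon-carbon bond forms, a carbon-oxygen bond forms, a carbon-carbon bond breaks and a carbon-oxygen bond breaks; the steps of its class, steps that start from one molecule, taken from two public data sets and computed anew, all share this pattern of bonds between the same elements. The class takes in which changing bonds share an atom and leaves out all else in a structure; in size the members go up to 10 non-hydrogen atoms.

The reactant is a neutral, open-chain, saturated molecule of ten non-hydrogen atoms: eight carbons, one nitrogen and one oxygen. Its backbone runs through C8 and C5, which are joined directly to each other. C8 carries C5, a methyl group, an amino group and the hydroxyl group whose oxygen is O6, with nitrogen and oxygen standing on the same carbon. C5 carries C8, a methyl group, one hydrogen and C4. C4 is the central carbon of a tert-butyl group: three methyl groups are bonded to it, and its fourth bond goes to C5. In the reactant C4 reaches C8 only through C5, and O6 is bonded to C8 and to its hydrogen alone. C8 and C5 each carry four different substituents, and the drawing specifies no configuration at either. At the saddle point the reacting atoms form a ring of four atoms. The product is an isomer of the reactant. The new bond C8-C4 places the tert-butyl group on C8, which now bears it with the methyl and amino groups and C5. The new bond C5-O6 places the hydroxyl group on C5, which now bears it with the methyl group, the hydrogen and C8.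

Counted from the minimum at the reactant end of the path: electronic energies, gas phase, geometries from B3LYP-D3(BJ)/def2-SVP throughout. From B3LYP-D3(BJ)/def2-SVP to ωB97M-V/def2-TZVP this step's barrier goes from 90.7 kcal/mol to 98.0 kcal/mol: by +7.3 kcal/mol. Among the 95 steps of its class computed alike the median move is +4.9 kcal/mol; between +1.5 kcal/mol and +8.1 kcal/mol lie eight of ten: this step lies inside that span. For a next step computed alike expect the barrier at ωB97M-V/def2-TZVP within 3.4 kcal/mol of its barrier at B3LYP-D3(BJ)/def2-SVP plus the class's median: the sum lay that near in eight of ten or more of the steps counted. Left as it stands, this step's 90.7 kcal/mol at B3LYP-D3(BJ)/def2-SVP lies 7.3 kcal/mol from its barrier at ωB97M-V/def2-TZVP; with the median added the sum reads 95.6 kcal/mol and misses by 2.4 kcal/mol: within the allowance. The 95 steps counted include this step.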